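`CO[C@H:8]1[C:4](=O)[CH:3]=[C:6]1c1ccc(C#N)cc1>>CO/[CH:8]=[C:6](/c1ccc(C#N)cc1)[CH:3]=[C:4]=O`

`CO[C@@H:8]1[C:4](=O)[CH:3]=[C:6]1O[Si](C)(C)C>>CO/[CH:8]=[C:6](/O[Si](C)(C)C)[CH:3]=[C:4]=O`

Read from left to right, both reactions drawn here are of one class: each is an electrocyclic ring opening of a cyclobutenone to a vinylketene.

The two structures differ at one position: C6 carries a 4-cyanophenyl group in the 4-cyanophenyl member and a trimethylsiloxy group in the trimethylsiloxy member. In the 4-cyanophenyl member, a benzene ring is joined to C6 through a ring carbon and bears a cyano group at the para position. In the trimethylsiloxy member, an oxygen atom is joined to C6, and that oxygen bears a silicon atom with three methyl groups. The rest of each reactant is the same four-membered ring, whose atoms run C8, C4, C3, C6 and back to C8. C4 is the carbonyl carbon, C3 carries one hydrogen and is doubly bonded to C6, and C8 carries one hydrogen and a methoxy group. In both members the ring opens at C4-C8, which breaks, and no new sigma bond forms. C6-C8 rises to a double bond, C4-C3 rises to a double bond, and C3-C6 drops to a single bond. The varied group stands on C6, which is neither end of the breaking bond: C6 is bonded directly to C8, one of those two ends. Each product is an open chain in which C4 is doubly bonded to both C3 and its oxygen, the methoxy group remains on C8 at the far end, and the varied group remains on C6.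

Which barrier is the lower is said only for gaps over 1.0 kcal/mol; both levels are asked on one set of geometries, optimised at B3LYP-D3(BJ)/def2-SVP; the kind of energy and the medium stay the same throughout: electronic energy, in the gas phase; for either member a barrier is the height above the reactant at its lowest located minimum.

The barriers at B3LYP/def2-SVP are 33.1 kcal/mol for the 4-cyanophenyl member and 35.8 kcal/mol for the trimethylsiloxy member: the two lie 2.7 kcal/mol apart, and the 4-cyanophenyl member has the lower barrier.

At B3LYP-D3(BJ)/def2-SVP the barrier is 32.8 kcal/mol for the 4-cyanophenyl member and 35.2 kcal/mol for the trimethylsiloxy member; between the two lies a gap of 2.4 kcal/mol, the 4-cyanophenyl member being the lower.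

Between B3LYP/def2-SVP and B3LYP-D3(BJ)/def2-SVP the two barriers move by -0.3 kcal/mol (the 4-cyanophenyl member) and -0.6 kcal/mol (the trimethylsiloxy member): the gap (the trimethylsiloxy member's barrier less the 4-cyanophenyl member's) goes from +2.7 kcal/mol to +2.4 kcal/mol and so moves by 0.3 kcal/mol.

For the 350 pairs counted in this class, which 307 reactions make up, by size, the median move is 0.6 kcal/mol for a barrier and 0.3 kcal/mol for a gap, and eight gaps of ten move by 0.7 kcal/mol or less; the order that is called at B3LYP/def2-SVP, in 221 pairs, stands at B3LYP-D3(BJ)/def2-SVP in 211, is turned round in none and is too close to call in 10; this pair is among those counted.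

Turning to a further pair of the class, the estimate of the gap at B3LYP-D3(BJ)/def2-SVP is the gap at B3LYP/def2-SVP, to within 0.7 kcal/mol in eight cases of ten; a single barrier is another matter: its median move, 0.6 kcal/mol, is at least twice the gap's, 0.3 kcal/mol; how true either level is lies outside these numbers.

For this pair the gap's move is 0.3 kcal/mol: within the 0.7 kcal/mol of eight in ten; the order of the two holds, with the 4-cyanophenyl member the lower at B3LYP/def2-SVP as at B3LYP-D3(BJ)/def2-SVP.

How often such an estimate holds was counted on some computed cases of the class; for further cases it may hold less often.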